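The problem as it is set: two small alkynes exchange groups in the step `C#[C:3][C:7]#N.C[C:1]#[C:4][CH3:9]>>C[C:1]([C:7]#N)=[C:4]=[CH2:9].C#[CH:3]`. How high is the barrier, and how long are the four forming and breaking bonds at the transition state? For the convention, barriers are counted from the separate reactants, each as the data set optimised it on its own; unless something else is named they are given in electronic energy, in the gas phase, at B3LYP-D3/TZVP. The RGD1 data set gives the energies, at B3LYP-D3/TZVP; ours, on the set's geometries, are the bond orders and charges, at B3LYP-D3(BJ)/def2-SVP; the set assigned the saddle point to this reaction with a trained classifier, and it reports no path followed from it at a DFT level.

What has to be known at the beginning? Which bonds change, and that can be read off the drawn structures. In `C#[C:3][C:7]#N` the cyano carbon C7 is bonded to the alkyne carbon C3. In `C[C:1]#[C:4][CH3:9]` the methyl carbon C9 carries H9 and sits next to the triple bond between C4 and C1. In the products C7 stands on C1 and the former H9 stands on C3. So C1-C7 forms, H9-C3 forms, C9-H9 breaks and C7-C3 breaks. The triple bond C1-C4 drops to a double bond, and C9-C4 rises to a double bond. That gives the cyano-substituted allene `C=C=C(C)C#N` beside `C#C`.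

What kind of transition state does this ask for? The atoms C1, C4, C9, H9, C3 and C7 form a ring of six atoms, and four bonds are made or broken around it.

How high should the climb be? The forecaster reasoned that the loss of the strong carbon-carbon bond between C7 and C3 would be the hard part. It reasoned that the cyano group should leave poorly, and that the electrons left on C3 would have to be taken up by the incoming hydrogen in the same motion. The help from the neighbouring triple bond at C9 and from the methyl group on C1 was thought to be slight. The forecaster expected nothing dramatic from the product side either, so it expected a barrier above ordinary pericyclic values.

For this case the calculation gives a barrier of 70.4 kcal/mol in electronic energy at B3LYP-D3/TZVP in the gas phase (above the separate reactants, each as the data set optimised it on its own). On the barrier: the blind forecast of 50.0 kcal/mol for the barrier in electronic energy at B3LYP-D3/TZVP in the gas phase (above the separate reactants, each as the data set optimised it on its own) lies 20.4 kcal/mol under the calculated value. What do the two sides say about each other? The calculation gives a reaction energy of 2.3 kcal/mol in electronic energy at B3LYP-D3/TZVP in the gas phase (between the molecules of the two sides, each as the data set optimised it on its own). For the way back it gives a reverse barrier of 68.1 kcal/mol in electronic energy at B3LYP-D3/TZVP in the gas phase (above the separate products, each as the data set optimised it on its own).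

How long are the breaking bonds at the saddle point? The forecaster expected the bond between C7 and C3 to be stretched substantially but not severed, since it thought that carbon-carbon cleavage would come behind the hydrogen motion. The forecaster pictured the hydrogen bridging C9 and C3 almost symmetrically.

The calculated saddle point shows lengths of 1.30 Å for H9-C3 and 1.68 Å for C1-C7 and 1.45 Å for C9-H9 and 1.58 Å for C7-C3 at the transition state. On the carbon-hydrogen bond: the forecast of 1.35 Å for C9-H9 is 0.10 Å shorter than the calculated value and counts as a hit. On the carbon-carbon bond: the forecast of 2.02 Å for C7-C3 is 0.44 Å longer than the calculated value.

How far has each bond changed in that one picture? Lengths alone do not say, and a second measure is needed: the charges are IAO charges and the bond orders are of Wiberg's kind, in the IAO basis, at B3LYP-D3(BJ)/def2-SVP on the data set's geometries. On the two bonds that break: the bond order of C9-H9 at the transition state, 0.36, is smaller than that of C7-C3, 0.83. In shares of the whole change, C9-H9 has made 62% of its change in bond order at the transition state, and C7-C3 has made 30% of its change in bond order. On the two bonds at the cyano carbon: at the transition state, C7-C3 is less advanced than C1-C7. On the four bonds as a set: on average the four forming and breaking bonds stand at 52% of their change in bond order at the transition state, and the saddle point is central.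

The answer: a barrier of 70.4 kcal/mol in electronic energy at B3LYP-D3/TZVP in the gas phase (above the separate reactants, each as the data set optimised it on its own); H9-C3 at 1.30 Å and C1-C7 at 1.68 Å and C9-H9 at 1.45 Å and C7-C3 at 1.58 Å at the transition state.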